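A: How high is the barrier on this step?

B: Begin with the drawing. `[Cu:5]<-1(<-[CH:1]#[C:4]1c1nccn1C#Cc1ccccc1)(<-[C:3]1N(C=CN1c1c(C)cccc1C)c1c(cccc1C)C)[B:2]1OC(C)(C(C)(C)O1)C>>[Cu:5](<-[C:3]1N(c2c(C)cccc2C)C=CN1c1c(C)cccc1C)/[C:4](c1nccn1C#Cc1ccccc1)=[CH:1]\[B:2]1OC(C)(C(O1)(C)C)C` What happens here is the shift of a boryl group from copper to the end carbon of a bound alkyne.

A: Which atoms take part?

B: As drawn, C1-B2 forms, and Cu5-B2 and Cu5-C1 break.

A: What sits on the metal?

B: In the starting complex Cu5 bears a dixylyl imidazolylidene carbene. Cu5 also carries B2 of the pinacol boryl group, a five-membered ring with two oxygens, and it holds the alkyne side-on through C1 and C4. C1 bears hydrogen. C4 bears an imidazole ring whose nitrogen holds a phenylethynyl group. In the end structure, Cu5 holds the carbene and C4, while C1 carries B2 and hydrogen.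

A: Where do the numbers come from?

B: A neural network potential named OrbMol v2 supplied the energies and structures. The complex was taken as a singlet throughout. OrbMol v2 aims to copy ωB97M-V/def2-TZVPD; a small network trained at that level on like steps corrected both geometries and energies.

A: Give me the forecast before them.

B: The forecaster saw the drawing, the type of step and a note on the start, and no number. It read a weak three-cornered complex, with a strongly donating boryl group held only loosely by copper and its empty boron orbital already lying near the end carbon C1, and it looked for an early saddle point. C1 carried only hydrogen and offered the pinacol group almost no resistance, while C4 bore the electron-poor ring that could support the new carbon-copper bond and the negative charge, which it took to bring the barrier down somewhat from that of a simple alkyl alkyne. The xylyl groups, it reasoned, shielded mainly the regions above and below the carbene ring and added only slight strain. Trading a weak copper-boron bond and a carbon-carbon pi bond for a strong carbon-boron bond and a copper-vinyl bond looked strongly downhill. It also pictured boron staying partly bridged between copper and C1 at the transition state, with the copper-boron bond only modestly stretched.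

A: And the barrier itself?

B: The scale is gas-phase electronic energy, from the starting minimum. The computation shows a climb of 4.6 kcal/mol to the saddle point. The barrier rests on one initial conformer. On the barrier the forecaster named 9.0 kcal/mol, which is 4.4 kcal/mol too high.

A: Where does the step end?

B: The end lies 45.4 kcal/mol below the start. The profile also carries a return barrier of 50.0 kcal/mol. The guess for end minus start, -30.0 kcal/mol, came out 15.4 kcal/mol too high. Zero-point energy is left out of the electronic energies.

A: What do the bonds do along the way?

B: Before the step Cu5-B2 is 2.03 Å, at the transition state 2.02 Å. On Cu5-B2 in the transition state the forecaster gave 2.13 Å, which is 0.11 Å too long. At the transition state Cu5-C1 stands at 1.90 Å; it is 1.93 Å before the step and 2.90 Å after the step. C4-C1 measures 1.30 Å at the saddle, against 1.25 Å before the step and 1.35 Å after the step. Cu5-C4 measures 1.96 Å in the transition state, against 2.00 Å before the step and 1.94 Å after the step. At the saddle point Cu5-C3 is 1.89 Å; it is 1.94 Å before the step and 1.92 Å after the step. After the step C1-B2 reads 1.54 Å. No length is given for C1-B2 at the saddle point, where the method is less certain.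

A: What stays outside the calculation?

B: The direction of addition was set by the drawing and not found by the calculation, and the direction with Cu5 on C1 is not told here. Just this one step of the cycle was calculated.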